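`CC/[N:5]=[CH:6]/[CH:3]=[N+:2]=[N-:1]`

Is N5-N1 the bond to make in `CC/[N:5]=[CH:6]/[CH:3]=[N+:2]=[N-:1]>>CC[n:5]1[cH:6][cH:3][n:2][n:1]1`, and which bond has to break? The step drawn here, read from left to right, is a ring closure of an alpha-diazoimine to a 1,2,3-triazole. N5-N1 is the one new bond that forms. And the bond to break? None, as drawn. What do you have on the left? An open chain: N5 carries the ethyl group and is double-bonded to C6, C6 carries one hydrogen and is singly bonded to C3, and C3 carries one hydrogen and ends in the diazo unit, with the formal plus charge on N2 and the formal minus charge on terminal N1. What do you have on the right? A neutral five-membered ring of N5, C6, C3, N2 and N1, with the ethyl group on N5 and one hydrogen each on C6 and C3. In the drawing with localised bonds, C6-C3 rises to a double bond, and N5-C6 and C3-N2 each drop to a single bond. Every barrier here is an electronic energy at B3LYP-D3(BJ)/def2-SVP; the zero of every barrier is the reactant at its lowest located minimum; nothing was optimised in a solvent model: the gas-phase geometries are kept, and the energy in such a model is computed on them as they are. For this step the calculation gives a barrier of 8.1 kcal/mol in a conductor-like polarizable continuum model of acetonitrile and of 7.5 kcal/mol in the SMD (solvation model based on density) continuum model of acetonitrile: the change of model shifts the barrier by -0.6 kcal/mol. With 92 steps of this class counted, the same change of model shifts the barrier by -0.6 kcal/mol in the median, and by -0.7 kcal/mol to -0.4 kcal/mol in eight of ten; this step is one of the counted; it lies within that span. With a further step of the class in view, the barrier in the conductor-like model of acetonitrile less 0.6 kcal/mol serves as the estimate of the one in the SMD model of acetonitrile, the margin being 0.2 kcal/mol (so far does the span reach from its median); the margin is as wide as the shift scatters in the class and says nothing of a model's accuracy. For the step at hand, 8.1 kcal/mol less 0.6 kcal/mol gives 7.5 kcal/mol, the very value computed in the SMD model of acetonitrile, to the tenth; with nothing taken off the gap would be 0.6 kcal/mol.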